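Question: for the rearrangement `C[CH:5]1N[C:9](=O)[C:1](=O)[CH:4]1O>>C[CH:5]1N[C:9](=O)[CH:4](O)[C:1]1=O`, how did a forecast made from the structures alone compare with the calculation on the barrier, on the lengths of C5-C1 and C9-C1 at the saddle point, and on the position of the transition state?

The forecaster could see the drawn structures, the four bonds that change and the method to be used; it could see no energy, no length and no bond order. The reactant `C[CH:5]1N[C:9](=O)[C:1](=O)[CH:4]1O` is a five-membered ring that holds a nitrogen atom. C5 bears the methyl group and is joined to nitrogen. C9 is the amide carbonyl carbon, C1 the ketone carbon, and C4 bears the hydroxyl group. In the product `C[CH:5]1N[C:9](=O)[CH:4](O)[C:1]1=O` the ketone carbon and the hydroxyl-bearing carbon have exchanged their places in the ring. To get there, C4-C9 forms and C5-C1 forms, while C4-C5 breaks and C9-C1 breaks. The reacting atoms make up a ring of four atoms at the transition state.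

The forecaster reasoned that two sigma bonds would migrate at once across the ring, with C1 and C4 both bridging between C5 and C9. It reasoned that such a double shift should have no good orbital pathway in the thermal ground state. The ketone carbonyl on C1 was thought to accept only a small amount of electron density in the bridging arrangement, and the hydroxyl group on C4 was expected to give only a small amount. The forecaster thought that neither the nitrogen lone pair nor the methyl group would take part in the four-atom core. It also expected the ring to resist, since C5 and C9 would have to be pushed toward one another. From all this the forecaster concluded that the barrier should be very high. On the geometry, the forecaster argued that separating the two carbonyl groups should release some energy, and that this would pull the saddle point only slightly toward the reactant side. It assumed that the forming and breaking bonds would stay matched in length, so that C5-C1 would be a little longer than C9-C1. The forecaster judged the transition state to be central.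

Now the calculation, geometry to begin with. Both bonds of the reactant that must go start from an ordinary single-bond distance: the optimised minimum has C4-C5 measuring 1.55 Å at the reactant end of the path and C9-C1 measuring 1.55 Å. At the saddle point the new bond from the ketone carbon appears as C5-C1 measuring 1.76 Å at the transition state. The forecast of 2.15 Å for C5-C1 is 0.39 Å longer than the calculated value. The old bond of the same carbon to the amide carbon is found as C9-C1 measuring 1.63 Å. For this distance, the forecast of 1.98 Å for C9-C1 is 0.35 Å longer than the calculated value. The two bonds of the hydroxyl-bearing carbon complete the four-atom ring, with C4-C9 measuring 2.46 Å and C4-C5 measuring 2.51 Å.

How far has each bond come? A word on the bookkeeping is needed here: the charges are IAO charges and the bond orders are of Wiberg's kind, in the IAO basis, at B3LYP-D3(BJ)/def2-SVP. Among the forming bonds, C5-C1 has made 69% of its change in bond order at the transition state, and C4-C9 has made 7% of its change in bond order. Among the breaking bonds, C4-C5 has made 88% of its change in bond order, and C9-C1 has made 18% of its change in bond order. The sequence along the path is given for two pairs: along the path C5-C1 changes before C9-C1, and along the path C4-C5 changes before C4-C9. The path has a single stage. The saddle point carries a synchronicity of 0.52 at the transition state, and on average the four forming and breaking bonds stand at 46% of their change in bond order at the transition state. Concerning its place between the two minima, the blind forecast that the transition state would be central holds: the transition state is central.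

The energies remain, and their convention comes before them: barriers are counted from the minimum at the reactant end of the path; unless something else is named they are given in electronic energy, in the gas phase, at ωB97M-V/def2-TZVP//B3LYP-D3(BJ)/def2-SVP. The exchange of the two carbons ends with a -8.5 kcal/mol reaction energy in electronic energy between the minima at the two ends of the path at ωB97M-V/def2-TZVP//B3LYP-D3(BJ)/def2-SVP in the gas phase. The geometry method by itself yields a barrier of 72.4 kcal/mol in electronic energy above the minimum at the reactant end of the path at B3LYP-D3(BJ)/def2-SVP in the gas phase. A second functional on the same structures yields a barrier of 74.2 kcal/mol in electronic energy above the minimum at the reactant end of the path at M06-2X/def2-TZVP//B3LYP-D3(BJ)/def2-SVP in the gas phase. The reference value of this answer is a barrier of 74.0 kcal/mol in electronic energy above the minimum at the reactant end of the path at ωB97M-V/def2-TZVP//B3LYP-D3(BJ)/def2-SVP in the gas phase. The blind forecast of 65.0 kcal/mol for the barrier in electronic energy above the minimum at the reactant end of the path at ωB97M-V/def2-TZVP//B3LYP-D3(BJ)/def2-SVP in the gas phase lies 9.0 kcal/mol under the calculated value.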